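Notes on one step, drawn as `c1c2c(c(ccc2)Oc2c[c:3]c(cc2Cl)N(C[CH:5]=[CH2:9])C(=O)C)ccc1>>C(=O)(N1c2[c:3](cc(Oc3cccc4ccccc34)c(c2)Cl)[C@H:5](C1)[CH2:9])C`.

C3 is the ring carbon drawn as the radical centre, and it sits next to the ring carbon that carries the nitrogen. That nitrogen also bears an acetyl group and the allyl chain, whose methylene group is joined to C5. C5 is the internal alkene carbon, with C9 as the terminal one. The aryl ring also has a chlorine and a naphthyloxy group, neither on C3 nor on a carbon next to it.

What happens here is a closure of a five-membered ring by an aryl radical onto an allyl group.

C5-C3 is the one bond that forms. C9-C5 becomes a single bond, and in the product C9 is drawn as the radical carbon. Nothing breaks as drawn.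

What length does C5-C3 have at the transition state? Has C9-C5 moved there from its length in the reactant? How high is the barrier, and where does the step finish in energy?

The optimised transition state has C5-C3 at 2.31 Å in the transition structure and C9-C5 at 1.34 Å at the transition state. For comparison, the same bond appears as C9-C5 at 1.32 Å at the start of the path and C9-C5 at 1.48 Å at the product end. The closed ring has a C5-C3 distance of 1.52 Å at the path's end.

On the energies: the measure is gas-phase free energy (1 atm, 298 K, low modes after Grimme), from the minimum at the start of the path. The source of the energies and coordinates is a neural network potential named OrbMol v2.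

How high, then? The step has a 4.1 kcal/mol barrier. It also comes with a reaction energy that comes to -33.8 kcal/mol from start to end of the path. A single starting conformer stands behind the barrier. The potential was fitted to ωB97M-V/def2-TZVPD.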